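Trust nothing yet but the drawing. The first partner is `CC(=O)/[CH:1]=[N+:2](/C)[O-:8]`: C1 carries a hydrogen and a carbonyl group with a methyl group on it, N2 carries a methyl group and is bonded to O8, and the formal charges stand on N2 (plus) and O8 (minus). The second partner is `c1cc([C:4]#[CH:6])co1`: C4 carries a furan ring, and C6 carries a hydrogen. The whole change as drawn is `CC(=O)/[CH:1]=[N+:2](/C)[O-:8].c1cc([C:4]#[CH:6])co1>>CC(=O)[C@H:1]1[N:2](C)[O:8][C:4](c2ccoc2)=[CH:6]1`. As drawn, from left to right, this step is a 1,3-dipolar cycloaddition of a nitrone to an alkyne.

What does that drawing demand, bond by bond? Two bonds form, C1-C6 and O8-C4. So C6, the end of the triple bond with the hydrogen, goes to C1, and C4, the end with the furan ring, goes to O8. C1-N2 drops to a single bond. C6-C4 is triple in the reactant and double in the drawn product. N2 and O8 carry no formal charge in the product, and C1 there has four different groups on it. The drawn product holds a ring of five atoms.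

That much is certain, and it is all the drawing gives. It is silent on what C1-C6 and O8-C4 measure along the way, on where the transition state lies and on how high it stands. Any number needs its terms. Energies are given in electronic energy at B3LYP-D3(BJ)/def2-SVP in the gas phase and a barrier is counted from the complex of the two partners, unless something else is named. Bond orders are Wiberg bond orders in the IAO basis.

Take C1-C6 and O8-C4 on the reactant side of the transition state: what do they measure there? In the calculation, the point at 24% of the stretch of the path in which the bonds change has an electronic energy at B3LYP-D3(BJ)/def2-SVP in the gas phase of 12.9 kcal/mol above the complex of the two partners, with 2.35 Å for C1-C6 (bond order 0.16), 2.32 Å for O8-C4 (0.15).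

Where, then, does the transition state lie? 40% of the stretch of the path in which the bonds change lies before the transition state.

How high is it? The computed climb comes out as a 15.7 kcal/mol barrier at B3LYP-D3(BJ)/def2-SVP in the gas phase, in electronic energy, above the complex of the two partners, with a 17.0 kcal/mol barrier at ωB97M-V/def2-TZVP//B3LYP-D3(BJ)/def2-SVP in the gas phase, in electronic energy, above the complex of the two partners beside it.

How far have the bond changes come at that saddle point, taken over all of them? Judged by how far the bond changes have come at the transition state, 32% on average (under 40% early, over 60% late), the transition state is early; the per cent of the stretch says where it lies on the way, which is another measure. The path has a single stage.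

And on the product side of the transition state, how do C1-C6 and O8-C4 stand? The calculation has it that the point at 97% of the stretch of the path in which the bonds change has an electronic energy at B3LYP-D3(BJ)/def2-SVP in the gas phase of 27.3 kcal/mol below the complex of the two partners, with 1.55 Å for C1-C6 (bond order 0.96), 1.48 Å for O8-C4 (0.94). At 97% of that stretch the path is not yet at its end: the energy there lies 11.6 kcal/mol above the minimum at the product end of the path. The calculation gives a reaction energy of -38.9 kcal/mol at B3LYP-D3(BJ)/def2-SVP in the gas phase, in electronic energy, between the minima at the two ends of the path.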